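`COC(=O)[C:6]1=[C:9](C(F)(F)F)[N:4](C)[C:2](=[O:8])[C:7]1=O>>COC(=O)[C:6](/[C:9](C(F)(F)F)=[N:4]/C)=[C:7]=O.[C-:2]#[O+:8]`

`COC(=O)[C:6]1=[C:9](c2ccc(Br)cc2)[N:4](C)[C:2](=[O:8])[C:7]1=[O:1]>>COC(=O)[C:6](/[C:9](c1ccc(Br)cc1)=[N:4]/C)=[C:7]=[O:1].[C-:2]#[O+:8]`

As drawn, from left to right, either reaction is a loss of carbon monoxide from a pyrrole-2,3-dione to an imidoylketene.

The trifluoromethyl member and the 4-bromophenyl member share a five-membered ring of one nitrogen and four carbons. Around this ring run N4, C2, C7, C6 and C9. C2 carries O8 as a carbonyl group, and C7 carries a second carbonyl oxygen, so the two carbonyl carbons stand side by side. N4 bears a methyl group, C6 bears the methyl ester group, and a double bond joins C6 to C9. In each reaction two bonds break, N4-C2 and C2-C7, and no new bond forms. C2 leaves the ring with O8 as carbon monoxide, and C2-O8, drawn double in the reactant, is drawn triple in that product. The remaining four ring atoms open into a chain. N4-C9 rises to a double bond, C6-C9 drops to a single bond, and C7-C6 rises to a double bond. The second product is thus an imidoylketene: C6 holds the ester group, the ketene carbon C7 and the imine carbon C9, and N4 bears its methyl group. The one group that differs stands on C9: a trifluoromethyl group in the trifluoromethyl member, a 4-bromophenyl group in the 4-bromophenyl member. C9 belongs to neither breaking bond; it is the ring neighbour of N4, one end of N4-C2. The group remains on C9 in the imidoylketene.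

One set of geometries, from B3LYP-D3(BJ)/def2-SVP, serves both levels; the kind of energy and the medium stay the same throughout: electronic energy, in the gas phase; gaps of 1.0 kcal/mol or less are left uncalled; a barrier means, for both members, the height above the reactant at its lowest located minimum.

For the trifluoromethyl member the barrier at B3LYP-D3(BJ)/def2-SVP is 43.3 kcal/mol, for the 4-bromophenyl member it is 45.7 kcal/mol; the trifluoromethyl member's is the lower by 2.4 kcal/mol.

At ωB97M-V/def2-TZVP one finds a barrier of 41.1 kcal/mol for the trifluoromethyl member and of 42.5 kcal/mol for the 4-bromophenyl member; between the two lies a gap of 1.4 kcal/mol, the trifluoromethyl member being the lower.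

From B3LYP-D3(BJ)/def2-SVP to ωB97M-V/def2-TZVP the trifluoromethyl member's barrier moves by -2.2 kcal/mol and the 4-bromophenyl member's by -3.2 kcal/mol; taken as the 4-bromophenyl member's barrier less the trifluoromethyl member's, the gap is +2.4 kcal/mol at B3LYP-D3(BJ)/def2-SVP and +1.4 kcal/mol at ωB97M-V/def2-TZVP, a move of 1.0 kcal/mol.

With 202 pairs of 139 reactions of this class counted, the same change of level moves a barrier by 2.7 kcal/mol in the median and a pair's gap by 0.5 kcal/mol, sizes without sign; eight of ten gaps move by 1.0 kcal/mol or less; among the 139 pairs with a called gap at B3LYP-D3(BJ)/def2-SVP the order is the same at ωB97M-V/def2-TZVP for 118, the other way round for none and too close to call for 21; this pair is one of those counted.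

If a further pair of this class is in question, what the gap is at B3LYP-D3(BJ)/def2-SVP serves as the estimate at ωB97M-V/def2-TZVP, and eight of ten stay within 1.0 kcal/mol of that; the barriers themselves move at least twice as far: 2.7 kcal/mol in the median against 0.5 kcal/mol; none of these numbers says how accurate either level is.

For this pair the gap's move is 1.0 kcal/mol: within the 1.0 kcal/mol that covers eight cases of ten; the trifluoromethyl member has the lower barrier at B3LYP-D3(BJ)/def2-SVP and at ωB97M-V/def2-TZVP alike: the order holds.

How often such an estimate holds was counted on some computed cases of the class; for further cases it may hold less often.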